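The question is how high the barrier of this step stands in two kinds of calculation, where it lies within its class, and what is to be allowed for on a next step of that class. The step as drawn is `N/[N:1]=[C:8](\N)[O:5][C:4](=O)O>>N[N:1]([C:4](=O)O)[C:8](N)=[O:5]`, and in the reactant N1 carries an amino group, C8 carries another, and the oxygen O5 bridges C8 and C4, a carbon that also bears a carbonyl oxygen and a hydroxyl group. A class here gathers steps in which the same bonds change; in this step a carbon-nitrogen bond forms, a carbon-oxygen bond breaks, a carbon-oxygen single bond becomes a double bond and a carbon-nitrogen double bond becomes a single bond; its fellow members are steps that start from one molecule, from two public data sets, recomputed here. The class takes in which changing bonds share an atom and leaves out all else in a structure; in size the members go up to 9 non-hydrogen atoms. The reactant is an open-chain monoester of carbonic acid, with C8 and N1 joined by a double bond. Four bonds change, all among N1, C4, O5 and C8. C4-N1 forms and C4-O5 breaks, which hands C4 from O5 to N1. C8-O5 rises to a double bond and C8-N1 drops to a single bond. At the saddle point the reacting atoms form a ring of four atoms, running N1, C8, O5, C4. The product is a urea in which N1 carries C4 as a carboxyl group, C8 and the amino group, while C8 now bears O5 as its carbonyl oxygen. The geometries come from B3LYP-D3(BJ)/def2-SVP; the barriers, electronic energies in the gas phase, count from the minimum at the reactant end of the path. This step's barrier reads 19.0 kcal/mol at B3LYP-D3(BJ)/def2-SVP and 20.1 kcal/mol at ωB97M-V/def2-TZVP, a move by +1.1 kcal/mol. The 50 steps of its class computed alike show +1.5 kcal/mol in the median for that change, eight of ten between +0.1 kcal/mol and +4.7 kcal/mol: this step lies inside that span. Here the allowance outweighs the class's median move, +1.5 kcal/mol; for a next step of this class computed alike, add the class's median to its barrier at B3LYP-D3(BJ)/def2-SVP and allow 3.2 kcal/mol either way for the barrier at ωB97M-V/def2-TZVP: the sum lay that near in eight of ten or more of the steps counted. If nothing is added, this step's barrier at B3LYP-D3(BJ)/def2-SVP is 1.1 kcal/mol off the one at ωB97M-V/def2-TZVP; the sum with the median, 20.5 kcal/mol, is 0.4 kcal/mol off, within the allowance. This step is itself among the 50 steps counted.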